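`C[OH:7].C=[C:8](N)[C:9](=C)N`

Ring of four atoms: O7, H7, C8, C9. Everything that changes in this step changes along the edges of that ring. The reaction as drawn is `C[OH:7].C=[C:8](N)[C:9](=C)N>>C=[C:9](N)[O:7]C.C=[CH:8]N`. On the left, `C[OH:7]` brings O7 with its methyl group and H7 on it. Its partner `C=[C:8](N)[C:9](=C)N` is a chain of four carbons: C8 and C9 sit in the middle, joined by a single bond, and each carries an amino group and a methylene end.

Go round the ring. Two bonds form, H7-C8 and O7-C9. Two bonds break, O7-H7 and C9-C8. So the carbon chain is cut in the middle, and the small molecule is split between the two sides: O7 with its methyl group goes to C9, H7 goes to C8. Seen from O7, H7 is exchanged for C9; seen from C8, C9 is exchanged for H7. Each product keeps one of the two carbons with its amino group and its methylene end: `C=[C:9](N)[O:7]C` has C9 bonded to O7, and `C=[CH:8]N` has C8 bonded to the former H7.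

Notes to self on the numbers: energies are given in electronic energy at B3LYP-D3(BJ)/def2-SVP in the gas phase, unless something else is named, and a barrier is counted from the complex of the two partners. Also, by bond order is meant the Wiberg bond order in the IAO basis, by charge the IAO charge.

Look at the two bonds on O7, O7-C9 and O7-H7, with the other two beside them: at 1% of the stretch of the path in which the bonds change the electronic energy at B3LYP-D3(BJ)/def2-SVP in the gas phase is 44.7 kcal/mol above the complex of the two partners, with H7-C8 at 2.09 Å (bond order 0.02), O7-C9 at 2.12 Å (0.09), O7-H7 at 0.96 Å (0.83), C9-C8 at 1.70 Å (0.92).

Where on the path does the transition state lie? The transition state lies at 49% of the stretch of the path in which the bonds change. How far have the bond changes come there? Judged by how far the bond changes have come at the transition state, 45% on average (under 40% early, over 60% late), the transition state is central; the per cent of the stretch says where it lies on the way, which is another measure. The path has a single stage.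

How high is the saddle point? For the saddle point the calculation gives a barrier in electronic energy above the complex of the two partners at B3LYP-D3(BJ)/def2-SVP in the gas phase that comes to 89.2 kcal/mol. Right beside it stands a barrier in electronic energy above the complex of the two partners at ωB97M-V/def2-TZVP//B3LYP-D3(BJ)/def2-SVP in the gas phase that comes to 94.8 kcal/mol.

Which of the two forming bonds stands further along at the transition state? O7-C9 is further along than H7-C8 at the transition state. And of the two breaking bonds, O7-H7 and C9-C8? C9-C8 is further along than O7-H7 at the transition state.

Now turn to the two bonds on C8, H7-C8 and C9-C8: at 99% of the stretch of the path in which the bonds change the electronic energy at B3LYP-D3(BJ)/def2-SVP in the gas phase is 26.1 kcal/mol above the complex of the two partners, with H7-C8 at 1.08 Å (bond order 0.87), O7-C9 at 1.41 Å (0.96), O7-H7 at 1.70 Å (0.05), C9-C8 at 2.58 Å (0.02).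

At 99% of that stretch the path is not yet at its end: the energy there lies 22.6 kcal/mol above the minimum at the product end of the path. The calculation finds a 3.5 kcal/mol reaction energy in electronic energy between the minima at the two ends of the path at B3LYP-D3(BJ)/def2-SVP in the gas phase.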